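I start at the reactant end, with every bond still as drawn. The molecule is `N[C:1](=O)[CH2:2]/[N:8]=[O+:7]\[CH2-:4]`. I read it atom by atom. C1 is the carbonyl carbon of a primary amide. It is bonded to the methylene carbon C2. C2 is bonded to N8. N8 is drawn with a double bond to O7, which carries the formal positive charge. O7 is bonded to the terminal methylene carbon C4, which carries the formal negative charge.

Now the product, `N[C:1](=O)[CH2:4][O:7][N:8]=[CH2:2]`. Here C1 is bonded to C4, and C2 is a terminal methylene carbon drawn with a double bond to N8. O7 still stands between C4 and N8. So the amide group moves from one end of the chain to the other. C4-C1 forms. C1-C2 breaks. C2-N8 rises to a double bond, and N8-O7 drops to a single bond. The reacting atoms C1, C2, N8, O7 and C4 make a ring of five atoms at the transition state.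

My questions are these. How high is the climb? Where on the path does the transition state lie? How do the lengths and bond orders of C4-C1 and C1-C2 stand as the amide carbon crosses over? Does the path hold an intermediate?

Two conventions, and then I go on. On energies: unless something else is named, an energy here is an electronic energy at B3LYP-D3(BJ)/def2-SVP in the gas phase, and a barrier is counted from the minimum at the reactant end of the path. On bonds: by bond order is meant the Wiberg bond order in the IAO basis, by charge the IAO charge.

I begin with the shape of the path, and the calculation finds that the path runs in one stage. That settles the matter of an intermediate.

Now I walk along it. I watch C1 and its two carbon partners on the way up. 27% into the stretch of the path in which the bonds change, the electronic energy at B3LYP-D3(BJ)/def2-SVP in the gas phase stands at 19.8 kcal/mol above the minimum at the reactant end of the path; C4-C1 is 2.19 Å long (bond order 0.26), C1-C2 is 1.75 Å long (0.70).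

Next I look for the top. In the calculation the transition state lies at 38% of the stretch of the path in which the bonds change. As for its character, judged by how far the bond changes have come, the transition state is early.

How far along is each of the two carbon-carbon bonds when its change reaches the midpoint? For the new bond, C4-C1 is half changed at 45% of the stretch of the path in which the bonds change. For the old one, C1-C2 is half changed at 46% of that stretch.

I go on past the top and look at the same two distances on the product side. 72% into the stretch of the path in which the bonds change, the electronic energy at B3LYP-D3(BJ)/def2-SVP in the gas phase stands at 3.1 kcal/mol above the minimum at the reactant end of the path; C4-C1 is 1.82 Å long (bond order 0.76), C1-C2 is 2.14 Å long (0.17).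

What remains is the height of the climb itself. The path has a barrier in electronic energy above the minimum at the reactant end of the path at B3LYP-D3(BJ)/def2-SVP in the gas phase that comes to 21.7 kcal/mol. A single-point energy on the same geometries yields a barrier in electronic energy above the minimum at the reactant end of the path at ωB97M-V/def2-TZVP//B3LYP-D3(BJ)/def2-SVP in the gas phase that comes to 20.7 kcal/mol.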